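Which number is the barrier, when one saddle point of this step is quoted with several?

Start with the drawing: `Clc1cc[n:8]cc1.FC(F)(F)[C:5](=[O:7])[O:9][OH:3]>>Clc1cc[n+:8]([O-:3])cc1.FC(F)(F)[C:5]([OH:7])=[O:9]`. N8 is the ring nitrogen, and the chlorine stands on the ring carbon across from it. In the partner, O3 carries H3 and is bonded to O9. O9 is bonded to C5, which also bears the double-bonded O7 and the trifluoromethyl group. Comparing the two sides, N8-O3 forms and H3-O7 forms, while O3-H3 breaks and O3-O9 breaks. C5-O7 drops to a single bond and O9-C5 rises to a double bond.

The step drawn here, read from left to right, is an oxidation of a pyridine at nitrogen to its N-oxide by a peracid.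

How high is the saddle point on the way from one side to the other? Which kind of energy is meant, and from which zero is it counted? Those questions need a convention. In this answer, unless something else is named, barriers are counted from the separated molecules and given in electronic energy, in the gas phase, at ωB97M-V/def2-TZVP//B3LYP-D3(BJ)/def2-SVP. On that footing, the step has a barrier of 15.4 kcal/mol at ωB97M-V/def2-TZVP//B3LYP-D3(BJ)/def2-SVP in the gas phase, in electronic energy, above the separated molecules.

Now go through the kinds of energy in turn. Zero-point energy enters with a barrier of 15.3 kcal/mol at ωB97M-V/def2-TZVP//B3LYP-D3(BJ)/def2-SVP in the gas phase, in electronic energy with zero-point energy, above the separated molecules. Enthalpy comes next, with a barrier of 15.4 kcal/mol at ωB97M-V/def2-TZVP//B3LYP-D3(BJ)/def2-SVP in the gas phase, in enthalpy, above the separated molecules.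

The free energy of activation is the difference in Gibbs free energy between the transition state and the starting point, the quantity that enters the rate constant of a step.

The harmonic treatment gives a barrier of 24.8 kcal/mol at ωB97M-V/def2-TZVP//B3LYP-D3(BJ)/def2-SVP in the gas phase, in free energy (harmonic, 1 atm), above the separated molecules. A different handling of the low modes gives a barrier of 27.3 kcal/mol at ωB97M-V/def2-TZVP//B3LYP-D3(BJ)/def2-SVP in the gas phase, in free energy (low modes after Grimme, 1 atm), above the separated molecules. Changing the standard state gives a barrier of 22.9 kcal/mol at ωB97M-V/def2-TZVP//B3LYP-D3(BJ)/def2-SVP in the gas phase, in free energy (harmonic, 1 M), above the separated molecules. With the low modes handled in that second way, the same change gives a barrier of 25.4 kcal/mol at ωB97M-V/def2-TZVP//B3LYP-D3(BJ)/def2-SVP in the gas phase, in free energy (low modes after Grimme, 1 M), above the separated molecules.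

That leaves the zero. For two partners, the count can begin at the separated molecules or at the complex they form. Counted from the complex of the two partners the barrier in electronic energy at B3LYP-D3(BJ)/def2-SVP in the gas phase is 16.9 kcal/mol higher than counted from the separated molecules. Keep basis-set superposition in mind: with a double-zeta basis, partners that sit close use each other's basis functions, so the complex and the saddle point both come out a few kcal/mol too low relative to the separated molecules. The complex is the minimum at the reactant end of the path.

Here the step has a barrier of 27.4 kcal/mol at ωB97M-V/def2-TZVP//B3LYP-D3(BJ)/def2-SVP in the gas phase, in electronic energy, above the complex of the two partners. The same zero, in free energy with the low modes handled after Grimme, brings a barrier of 26.0 kcal/mol at ωB97M-V/def2-TZVP//B3LYP-D3(BJ)/def2-SVP in the gas phase, in free energy (low modes after Grimme, 1 atm), above the complex of the two partners.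

And where does the step lead?

The path ends with a -28.6 kcal/mol reaction energy at ωB97M-V/def2-TZVP//B3LYP-D3(BJ)/def2-SVP in the gas phase, in electronic energy, between the minima at the two ends of the path.

The second figure is a -32.3 kcal/mol reaction energy at B3LYP-D3(BJ)/def2-SVP in the gas phase, in electronic energy, between the minima at the two ends of the path.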